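Put yourself in the forecaster's seat for a moment. What lay in front of it? The two drawn molecules, the product, the list of bonds that change, and the method that would be applied. What was missing? Every number of the calculation. Here is the reaction as drawn: `CC[c:7]1o[cH:6][cH:1][cH:4]1.O=C[C:5](F)=[CH2:2]>>CC[C@@:7]12O[C@@H:6]([CH:1]=[CH:4]1)[CH2:2][C@@:5]2(F)C=O`. To fix the names, partner A is `CC[c:7]1[cH:4][cH:1][cH:6]o1`, which bears C1, C4, C6 and C7, and partner B is `[CH2:2]=[C:5](F)C=O`, which bears C2 and C5. You can read the rest off the drawing yourself. In the five-membered ring C7 carries the ethyl group and C6 carries a hydrogen, and both are joined to the ring oxygen. In the other molecule C5 carries the fluorine and the aldehyde group, and C2 is a methylene end. C7-C5 forms and C6-C2 forms, so a new ring closes across the old one, with the oxygen as a bridge.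

How did the reasoning go? The forecaster reasoned that the ethyl group would push electron density through the ring and make C6 the best nucleophilic site. It thought that C2 would be the electrophilic end of the double bond, and that C5 would be encumbered by its two substituents. The forecaster therefore expected C6-C2 to be the shorter of the two contacts at the transition state, and it expected C7-C5 to stay the longer one. The forecaster argued that the ring would have to give up part of its stabilisation on the way up, and that the bridged product should be only weakly bound. From these two points it concluded that the transition state should be central. For the barrier, the forecaster thought that this cost would be set against a donor group on one molecule and two withdrawing groups on the other, and it committed to one value on that footing.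

Now to the optimised saddle point, where the reacting atoms form a ring of six atoms in an endo arrangement, with the aldehyde carbonyl group s-cis to the reacting double bond beside it. Take the bond between the two substituted carbons: the structure has a C7-C5 distance of 2.67 Å at the transition state. The forecast of 2.65 Å for C7-C5 is 0.02 Å shorter than the calculated value and counts as a hit. What about the other contact? There you find a C6-C2 distance of 1.83 Å. On this second length, the forecast of 2.10 Å for C6-C2 is 0.27 Å longer than the calculated value.

How far have the two bonds come? A definition is needed here: by bond order is meant the Wiberg bond order in the IAO basis, at B3LYP-D3(BJ)/def2-SVP. With that in hand, C7-C5 has made 18% of its change in bond order at the transition state, while C6-C2 has made 64% of its change in bond order. On average the two forming bonds stand at 41% of their change in bond order. As to where the saddle point lies along the way, the blind forecast that the transition state would be central holds: this is a central transition state.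

That leaves the height of the climb. A word on conventions before the energy: what follows is electronic energy at M06-2X/def2-TZVP on geometries from B3LYP-D3(BJ)/def2-SVP in the gas phase wherever nothing else is named, with each barrier counted from the separated molecules. The calculation arrives at a 17.0 kcal/mol barrier in electronic energy above the separated molecules at M06-2X/def2-TZVP//B3LYP-D3(BJ)/def2-SVP in the gas phase. The blind forecast of 17.0 kcal/mol for the barrier in electronic energy above the separated molecules at M06-2X/def2-TZVP//B3LYP-D3(BJ)/def2-SVP in the gas phase is exactly the calculated value and counts as a hit.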